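The scheme `[BH3-:9][NH3+:6].COCC(C)(C)[CH:7]=[O:1]>>[BH2:9][NH2:6].COCC(C)(C)[CH2:7][OH:1]` sets two molecules side by side on its left, and the groups at their reacting atoms can be read off it directly. In the amine borane `[BH3-:9][NH3+:6]`, boron B9 and nitrogen N6 are bonded to each other, and each bears three hydrogens and nothing else; H9 is one of those on B9, H6 one of those on N6. As drawn, B9 has a formal negative charge and N6 a formal positive charge. The partner `COCC(C)(C)[CH:7]=[O:1]` is an aldehyde. Its carbonyl oxygen O1 is bonded to C7 alone. The carbonyl carbon C7 carries one hydrogen, is double-bonded to O1, and is joined to a carbon that has no hydrogen of its own. That neighbouring carbon bears two methyl groups and a methoxymethyl group, a methylene whose oxygen carries a methyl group. The ether oxygen is separated from C7 by two carbons and from O1 by three.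

The step drawn here, read from left to right, is a transfer of two hydrogens from an amine borane to a carbonyl group.

Four bonds are drawn as forming or breaking, two of each. H6 leaves N6 and goes to O1: H6-N6 breaks and H6-O1 forms. H9 leaves B9 and goes to C7: B9-H9 breaks and H9-C7 forms. Each of the two atoms of the carbonyl group thus receives one hydrogen, and each of the two atoms of the amine borane gives one up, all in the same step. C7-O1 drops to a single bond. In the product `COCC(C)(C)[CH2:7][OH:1]`, an alcohol, C7 bears two hydrogens, the former H9 among them, and O1 bears the former H6. The carbon next to C7 keeps its two methyl groups and its methoxymethyl group, and the ether oxygen stays where it was. On the other side stands `[BH2:9][NH2:6]`: B9 and N6 remain bonded, each with two hydrogens left, and the formal charges of the left side are gone. The line between these two atoms is a single one on both sides of the drawing. The drawing names these changes and leaves open how much of each has happened at the saddle point. The calculation traced a path from that saddle point down to both ends of the step.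

Energies are electronic, at B3LYP-D3(BJ)/def2-SVP in the gas phase, counted from the complex of the two partners; how far a bond has come means the share made of its change in Wiberg bond order between the path's two ends. The barrier comes to 9.6 kcal/mol, the reaction energy to -16.5 kcal/mol. The saddle point in numbers: H6-O1 1.37 Å (bond order 0.28), H9-C7 1.42 Å (bond order 0.40), H6-N6 1.14 Å (bond order 0.61) and B9-H9 1.36 Å (bond order 0.54). The 235 steps of its class, computed alike, have a median of 38% for how far the four forming and breaking bonds have come at the saddle point, and eight of ten lie between 34% and 40%; here it is 35% on the mean: this step lies at the lower edge of that span, within a point of its end. These steps split at their median reaction energy, -17.5 kcal/mol: the more downhill half has its saddle points at a median of 36%, the other half at 39%: in this class the bonds have come less far at the saddle points of the more downhill steps; this step is of the less downhill half. From class to class: of the 167 classes computed alike, the third whose median reaction energies are the most downhill (-107.9 kcal/mol to -35.0 kcal/mol) has its classes' saddle points at a median of 26%, the middle third 39%, the third at the uphill end (-7.8 kcal/mol to +38.4 kcal/mol) 51%; this step's class, at -17.5 kcal/mol, is of the middle third; for related steps textbooks know this direction, the more downhill the earlier the saddle point, as the Hammond postulate. In this step's class the bonds have come within 4 points of the class's median in eight of ten or more of the steps: so much to allow for on a next step of the class; less far the more downhill that next step is.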